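On one carbon of a five-membered ring sit a methyl group and a positively charged nitrogen, and that nitrogen carries two further methyl groups and a negatively charged oxygen: `C[N+:6](C)([C:4]1([CH3:1])CCCC1)[O-:3]>>C1CC[C:4](=[CH2:1])C1.C[N:6](C)[OH:3]`. The step drawn here, read from left to right, is a Cope elimination.

The starting material, `[CH3:1][C:4]1([N+:6](C)(C)[O-:3])CCCC1`, is a tertiary amine oxide. C4 is the ring carbon that holds the nitrogen. It has no hydrogen of its own: its four neighbours are N6, C1 and two ring methylene carbons. C1 is the methyl carbon on C4, and it has three hydrogens, one of them named H1. N6 has four neighbours: C4, O3 and the two methyl carbons, and the bonds to those two methyl groups stay as drawn. O3 is bonded to N6 alone and carries the negative charge, while N6 carries the positive one. Four methylene carbons complete the ring with C4, and none of them has a bond that changes. Reading along the chain from O3, the atoms run N6, C4, C1, H1.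

Two bonds break: H1-C1 and C4-N6. One bond forms: H1-O3. C1-C4 rises to a double bond. One molecule becomes two. The hydrocarbon `[CH2:1]=[C:4]1CCCC1` has the five-membered ring intact and a new double bond between C4 and C1, with C1 now a methylene end bearing two hydrogens. The other product, `C[N:6](C)[OH:3]`, is neutral at both heteroatoms: N6 bears two methyl groups and O3, and O3 bears the former H1.

Geometries from B3LYP-D3(BJ)/def2-SVP; on them electronic energies in the gas phase, barriers from the reactant at its lowest located minimum. Between B3LYP-D3(BJ)/def2-SVP and ωB97M-V/def2-TZVP this step's barrier moves by +9.4 kcal/mol: from 21.8 kcal/mol to 31.2 kcal/mol. The 58 steps of its class computed alike show +9.1 kcal/mol in the median for that change, eight of ten between +4.8 kcal/mol and +12.4 kcal/mol: this step lies inside that span. Add the class's median to a barrier at B3LYP-D3(BJ)/def2-SVP: in eight of ten or more of these steps the sum lay within 4.3 kcal/mol of the barrier at ωB97M-V/def2-TZVP; on a next step of the class allow for as much. For this step the sum is 30.9 kcal/mol and the barrier at ωB97M-V/def2-TZVP 31.2 kcal/mol: 0.3 kcal/mol apart, within the allowance.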